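`COC(=O)C[C:6](=[CH2:8])[CH2:4][S:9][C:3]#[N:7]>>COC(=O)C[C:6]([CH2:8][N:7]=[C:3]=[S:9])=[CH2:4]`

`C[Si](C)(C)O[C:6](=[CH2:8])[CH2:4][S:9][C:3]#[N:7]>>C[Si](C)(C)O[C:6]([CH2:8][N:7]=[C:3]=[S:9])=[CH2:4]`

Each of the two reactions drawn here, read from left to right, is a [3,3]-sigmatropic rearrangement of an allylic cyanate or thiocyanate to an isocyanate or isothiocyanate.

The single change between the two structures is the group on C6: a methylene bearing a methyl ester group in the (methoxycarbonyl)methyl member, an oxygen bearing a trimethylsilyl group in the trimethylsiloxy member. The rest of the drawing is common to both. Each reactant is an allylic thiocyanate. C6 is double-bonded to the terminal methylene carbon C8 and single-bonded to the methylene carbon C4, which carries S9; S9 is single-bonded to C3, and C3 is triple-bonded to N7. In both reactions, N7-C8 forms and S9-C4 breaks. In the same step, C6-C8 drops to a single bond and C4-C6 rises to a double bond. The varied group stands on C6, the central carbon of the allyl unit. C6 itself forms and breaks no bond to a new partner, and it is the direct neighbour of C4 and C8, the two carbons at which the bonds to sulfur and nitrogen are lost and made. Each product is an allylic isothiocyanate: C8 carries N7, C3 is double-bonded to both N7 and S9, and C4 is the terminal methylene carbon.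

Gaps of 1.0 kcal/mol or less are left uncalled; the zero of both barriers is the reactant at its lowest located minimum; both levels use one set of geometries, optimised at B3LYP-D3(BJ)/def2-SVP; all barriers here are electronic energies in the gas phase.

The barriers at M06-2X/def2-TZVP are 27.7 kcal/mol for the (methoxycarbonyl)methyl member and 28.8 kcal/mol for the trimethylsiloxy member; the gap is 1.1 kcal/mol, and the lower barrier is the (methoxycarbonyl)methyl member's.

At ωB97M-V/def2-TZVP the barrier is 28.7 kcal/mol for the (methoxycarbonyl)methyl member and 29.6 kcal/mol for the trimethylsiloxy member: the two lie 0.9 kcal/mol apart, too close to call.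

Set against M06-2X/def2-TZVP, ωB97M-V/def2-TZVP moves the (methoxycarbonyl)methyl member's barrier by +1.0 kcal/mol and the trimethylsiloxy member's by +0.8 kcal/mol; with its sign, as the trimethylsiloxy member's barrier less the (methoxycarbonyl)methyl member's, the gap reads +1.1 kcal/mol and then +0.9 kcal/mol: a move of 0.2 kcal/mol.

Taking the counted pairs of the class together, 206 pairs of 148 reactions, the median size of a barrier's move is 2.4 kcal/mol, that of a gap's move 0.2 kcal/mol; 0.3 kcal/mol or less is the move of eight gaps in ten; where the gap is called at M06-2X/def2-TZVP, in 139 pairs, the order holds at ωB97M-V/def2-TZVP in 134, turns in none and is too close to call in 5; this pair is one of those counted.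

Should a further pair of this class come up, what the gap is at M06-2X/def2-TZVP serves as the estimate at ωB97M-V/def2-TZVP, and eight of ten stay within 0.3 kcal/mol of that; a barrier by itself moves by 2.4 kcal/mol in the median, at least twice as far as a gap (0.2 kcal/mol); the 0.3 kcal/mol comes from the spread of the gaps' moves and says nothing of the error of either level.

For this pair the gap's move is 0.2 kcal/mol: within the 0.3 kcal/mol that covers eight cases of ten; the pair's order, called at M06-2X/def2-TZVP, comes too close to call at ωB97M-V/def2-TZVP.

How often such an estimate holds was counted on some computed cases of the class; for further cases it may hold less often.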